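The forecaster reasoned first that the sulfur at one end of the chain and the ketone beside the triple bond would suit each other in `CS/[CH:7]=[CH:1]/[C:6](C)=[CH2:8].CC(=O)[C:3]#[CH:9]>>CS[C@@H:7]1[CH:1]=[C:6](C)[CH2:8][C:3](C(C)=O)=[CH:9]1`. The step drawn here, read from left to right, is a Diels-Alder reaction with an alkyne as the dienophile. Turning an acyl group about its bond to the alkyne carbon can give more than one saddle point, and only one of them is given here, so its barrier is not shown to be the lowest; in a check of twelve reactions of ester and ketone alkynes (b3lyp-d3bj with def2-svp, three starts each, one group turned) two or three were found, the next about as high as the lowest on ten. Partner A is `[CH2:8]=[C:6](C)/[CH:1]=[CH:7]/SC`, which bears C1, C6, C7 and C8, and partner B is `[CH:9]#[C:3]C(C)=O`, which bears C3 and C9.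

Start with what the drawing shows. In partner A the methylthio group stands on C7, C1 lies between C7 and C6, a methyl group stands on C6, and C8 is a methylene end. In partner B the ketone group stands on C3, and C9 carries a hydrogen. The new bonds are C7-C9 and C8-C3, and the product holds a six-membered ring of C7, C1, C6, C8, C3 and C9. In that ring C6-C1 rises to a double bond, while C1-C7 and C8-C6 drop to single bonds. C3 and C9, joined by a triple bond in partner B, are joined by a double bond in the product.

The forecaster reasoned that the methylthio group would raise the occupied frontier orbital of partner A. It reasoned that the methyl group on C6 would add a little more. The forecaster argued that the ketone would lower the empty orbital of partner B and that C9 would be the most electrophilic alkyne carbon. C3 was thought to be the less electrophilic of the pair. The forecaster concluded that this polarization would decide the length of each new bond at the transition state. On the height of the climb, the forecaster judged that this pairing of ends would be less than the sulfur donor would most prefer. It reasoned that the methyl group on C6 would partly make up for that. The forecaster expected the alkyne to need extra activation because its linear carbons would have to bend. The forecaster expected the transition state to sit at a central position along the path.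

Now to the structure that the calculation locates, where the reacting atoms form a ring of six atoms. The saddle point has a single imaginary frequency of 479i cm-1. Take the bond to the alkyne end bearing the hydrogen: the optimised structure has C7-C9 at 2.17 Å at the transition state. The forecast of 2.20 Å for C7-C9 proved 0.03 Å too long, which counts as a hit. The bond to the ketone-bearing carbon comes out as C8-C3 at 2.32 Å. The forecast of 2.42 Å for C8-C3 proved 0.10 Å too long, which counts as a hit. Set side by side, C8-C3 at the transition state, 2.32 Å, is longer than C7-C9, 2.17 Å. For scale, the finished ring has C7-C9 at 1.49 Å at the product end of the path and C8-C3 at 1.51 Å.

Next comes the price of reaching that structure. What follows is electronic energy at ωB97M-V/def2-TZVP on geometries from B3LYP-D3(BJ)/def2-SVP in the gas phase, with each barrier counted from the separated molecules, wherever nothing else is named. How does the climb divide between reshaping the two molecules and their attraction for each other? The 16.7 kcal/mol of electronic energy to distort partner A, the 10.5 kcal/mol of electronic energy to distort partner B and the electronic interaction energy of -15.3 kcal/mol between them add up to the barrier of 11.9 kcal/mol in electronic energy above the separated molecules at B3LYP-D3(BJ)/def2-SVP in the gas phase. Between the partners, the electronic distortion energy of partner B at B3LYP-D3(BJ)/def2-SVP in the gas phase, 10.5 kcal/mol, is smaller than that of partner A, 16.7 kcal/mol. Recounted with the energies named above, the step has an 18.0 kcal/mol barrier at ωB97M-V/def2-TZVP//B3LYP-D3(BJ)/def2-SVP in the gas phase, in electronic energy, above the separated molecules. The blind forecast of 21.0 kcal/mol for the barrier in electronic energy above the separated molecules at ωB97M-V/def2-TZVP//B3LYP-D3(BJ)/def2-SVP in the gas phase proved 3.0 kcal/mol too high. Beyond the saddle point, the step closes with a -70.4 kcal/mol reaction energy at ωB97M-V/def2-TZVP//B3LYP-D3(BJ)/def2-SVP in the gas phase, in electronic energy, between the separate, relaxed molecules of the two sides.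

That leaves the question of where on the path the saddle point stands. To follow the bonds one needs a yardstick: the bond orders are of Wiberg's kind, in the IAO basis and the charges are IAO charges, at B3LYP-D3(BJ)/def2-SVP. The two new bonds appear as C7-C9 with a bond order of 0.35 at the transition state and C8-C3 with a bond order of 0.27. Among the old bonds of partner A, the calculation shows C1-C7 with a bond order of 1.46, C6-C1 with a bond order of 1.33 and C8-C6 with a bond order of 1.53. The link between the alkyne carbons stands as C3-C9 with a bond order of 2.44. The motion across the saddle divides this way: C7-C9 makes up 54% of the stretching of the two forming bonds in the imaginary mode, and C8-C3 makes up 46% of the stretching of the two forming bonds in the imaginary mode. The step has a synchronicity of 0.88 at the transition state. Bond by bond, C7-C9 has made 33% of its change in bond order at the transition state, and C8-C3 has made 26% of its change in bond order. On average the two forming bonds stand at 30% of their change in bond order. The blind forecast that the transition state would be central does not hold: the transition state is early.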